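The groups at the reacting atoms can be read straight off the drawing of `CC[N-:4]/[N+:8](C)=[N:9]/C.C/[CH:1]=[CH:6]\C>>CC[N:4]1[N:8](C)[N:9](C)[C@@H:1](C)[C@H:6]1C`. On the left, N4, drawn with a minus sign, bears an ethyl group. Its neighbour N8, the middle atom, drawn with a plus sign, bears a methyl group and is joined to N4 by a single bond and to N9 by a double bond. N9 bears a methyl group of its own. In the second molecule, C1 and C6 are joined by a double bond, and each of them bears one methyl group and one hydrogen.

The step drawn here, read from left to right, is a 1,3-dipolar cycloaddition of an azimine to an alkene.

Two bonds form: N9-C1 and N4-C6. C1-C6 drops to a single bond. N9-N8 drops to a single bond as well. The product holds a ring of five atoms, N4, N8, N9, C1 and C6. That ring carries the ethyl group on N4 and one methyl group on each of the other four ring atoms. The transition state on this path is exo, and its reacting atoms form a ring of five atoms. The drawing alone leaves open where the transition state lies, how far the forming bonds have come there, and how high the climb to it is.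

To follow the path, two conventions are needed. What follows is electronic energy at B3LYP-D3(BJ)/def2-SVP in the gas phase, with each barrier counted from the complex of the two partners, wherever nothing else is named. Charges are IAO charges and bond orders are Wiberg bond orders in the IAO basis. The path has a single stage.

Where along the path does the transition state lie? The transition state lies at 49% of the stretch of the path in which the bonds change. The atoms to look at there are N9, C1, N4 and C6: at 49% of the stretch of the path in which the bonds change, the electronic energy at B3LYP-D3(BJ)/def2-SVP in the gas phase is 21.7 kcal/mol above the complex of the two partners, with N9-C1 at 2.10 Å (bond order 0.41), N4-C6 at 2.19 Å (0.38).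

How far have the two forming bonds come at that saddle point, measured on the scale of bond order? At the transition state the two forming bonds stand, on average, at 40% of their change in bond order; under 40% counts as early and over 60% as late, so it is central; the per cent of the stretch measures something else, the place on the way.

How high is the climb to the transition state? The climb comes out as a 21.7 kcal/mol barrier above the complex of the two partners, in electronic energy at B3LYP-D3(BJ)/def2-SVP in the gas phase. Beside it stands a 24.0 kcal/mol barrier above the complex of the two partners, in electronic energy at ωB97M-V/def2-TZVP//B3LYP-D3(BJ)/def2-SVP in the gas phase.

Which lengths and bond orders do N9-C1 and N4-C6 reach towards the close of the stretch? At 97% of the stretch of the path in which the bonds change, the electronic energy at B3LYP-D3(BJ)/def2-SVP in the gas phase is 11.1 kcal/mol below the complex of the two partners, with N9-C1 at 1.57 Å (bond order 0.93), N4-C6 at 1.65 Å (0.89). From the point at 97% of that stretch the energy has 10.4 kcal/mol yet to fall to the minimum at the product end of the path. For the step as a whole, the calculation gives a -21.5 kcal/mol reaction energy between the minima at the two ends of the path, in electronic energy at B3LYP-D3(BJ)/def2-SVP in the gas phase.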